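Which groups sit on the atoms that have to react? The step as drawn is `CC(=O)c1ccc([C:8](=[O:10])[CH:5]=[C:9]=[O:6])cc1.CO[C:4]#[CH:1]>>CO[c:4]1[o:10][c:8](-c2ccc(C(C)=O)cc2)[cH:5][c:9](=[O:6])[cH:1]1`. On the alkyne, C4 carries the methoxy group and C1 carries a hydrogen. In the other molecule, C9 is the ketene carbon, bonded to O6 and to C5, and C5 links it to C8. C8 holds the carbonyl oxygen O10 and an aryl ring that bears an acetyl group.

The step drawn here, read from left to right, is a [4+2] cycloaddition of an alpha-oxoketene with an alkyne to a 4H-pyran-4-one.

What has to change? O10-C4 and C9-C1 are the new bonds, and C8-C5 gains double-bond character, while C1-C4 drops from a triple to a double bond and C5-C9 and C8-O10 drop from double to single bonds. The product carries a six-membered ring.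

What would one expect from these structures alone? The forecaster reasoned that the ketene carbon C9 was exceptionally electrophilic and that the methoxy group had activated the alkyne. Such a match should keep the barrier low. For the overall change, the forecaster argued that two pi bonds would be traded for two sigma bonds. The new ring was expected to add stabilization and conjugation with the aryl group, so the reaction energy should be very negative.

How high is the barrier? Any answer needs its terms stated: what follows is electronic energy at ωB97M-V/def2-TZVP on geometries from B3LYP-D3(BJ)/def2-SVP in the gas phase wherever nothing else is named, with each barrier counted from the separated molecules. The saddle point presents a 9.5 kcal/mol barrier in electronic energy above the separated molecules at ωB97M-V/def2-TZVP//B3LYP-D3(BJ)/def2-SVP in the gas phase. The blind forecast of 9.0 kcal/mol for the barrier in electronic energy above the separated molecules at ωB97M-V/def2-TZVP//B3LYP-D3(BJ)/def2-SVP in the gas phase lies 0.5 kcal/mol under the calculated value and counts as a hit.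

Where else can the count start? The two partners form a complex at the reactant end of the path. From that minimum the calculation finds a 13.9 kcal/mol barrier in electronic energy above the complex of the two partners at ωB97M-V/def2-TZVP//B3LYP-D3(BJ)/def2-SVP in the gas phase. How far apart do the two starting points lie? Counted from the complex of the two partners the barrier in electronic energy at B3LYP-D3(BJ)/def2-SVP in the gas phase is 6.5 kcal/mol higher than counted from the separated molecules. One caution: in a basis of this size each partner borrows the other's basis functions once the two are close, which lowers the complex and the transition state by a few kcal/mol against the separated molecules (basis-set superposition).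

Does the barrier depend on the method? On the geometries optimised at B3LYP-D3(BJ)/def2-SVP, the saddle point's and those of the minima on both sides, the barrier in electronic energy above the separated molecules in the gas phase comes to 2.6 kcal/mol at B3LYP-D3(BJ)/def2-SVP, 8.5 kcal/mol at M06-2X/6-311+G(d,p), 9.7 kcal/mol at M06-2X/def2-TZVP, 10.0 kcal/mol at ωB97X-D/def2-TZVP and 9.5 kcal/mol at ωB97M-V/def2-TZVP. What does each change amount to against the method that made the geometries? In electronic energy in the gas phase, the change from B3LYP-D3(BJ)/def2-SVP to M06-2X/6-311+G(d,p)//B3LYP-D3(BJ)/def2-SVP raises the barrier, counted from the separated molecules, by 5.9 kcal/mol. For the second comparison, in electronic energy in the gas phase, the change from B3LYP-D3(BJ)/def2-SVP to M06-2X/def2-TZVP//B3LYP-D3(BJ)/def2-SVP raises the barrier, counted from the separated molecules, by 7.1 kcal/mol. And for the third, in electronic energy in the gas phase, the change from B3LYP-D3(BJ)/def2-SVP to ωB97X-D/def2-TZVP//B3LYP-D3(BJ)/def2-SVP raises the barrier, counted from the separated molecules, by 7.4 kcal/mol.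

Last, what does a surrounding medium do to the count? Going from the gas phase to a conductor-like polarizable continuum model of acetonitrile at B3LYP-D3(BJ)/def2-SVP, in electronic energy, raises the barrier, counted from the separated molecules, by 2.9 kcal/mol, and going from the gas phase to the SMD (solvation model based on density) continuum model of acetonitrile at B3LYP-D3(BJ)/def2-SVP, in electronic energy, raises the barrier, counted from the separated molecules, by 2.7 kcal/mol. The second solvent comes next: going from the gas phase to a conductor-like polarizable continuum model of toluene at B3LYP-D3(BJ)/def2-SVP, in electronic energy, raises the barrier, counted from the separated molecules, by 1.6 kcal/mol, and going from the gas phase to the SMD (solvation model based on density) continuum model of toluene at B3LYP-D3(BJ)/def2-SVP, in electronic energy, raises the barrier, counted from the separated molecules, by 1.4 kcal/mol.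

Where does the step lead? The path ends with a -64.3 kcal/mol reaction energy in electronic energy between the minima at the two ends of the path at ωB97M-V/def2-TZVP//B3LYP-D3(BJ)/def2-SVP in the gas phase. Its ends also show a -67.9 kcal/mol reaction energy in electronic energy between the minima at the two ends of the path at B3LYP-D3(BJ)/def2-SVP in the gas phase. The separated molecules show a -70.9 kcal/mol reaction energy in electronic energy between the separate, relaxed molecules of the two sides at ωB97M-V/def2-TZVP//B3LYP-D3(BJ)/def2-SVP in the gas phase. The blind forecast of -57.0 kcal/mol for the reaction energy in electronic energy between the separate, relaxed molecules of the two sides at ωB97M-V/def2-TZVP//B3LYP-D3(BJ)/def2-SVP in the gas phase lies 13.9 kcal/mol over the calculated value.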